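Which bonds have to be made and broken in `COC/[C:1](C)=[S+:6]/[O-:8].COC(=O)[CH:3]=[CH2:7]>>COC[C@@:1]1(C)[S:6][O:8][C@H:3](C(=O)OC)[CH2:7]1`, and what barrier does this step carry?

The step drawn here, read from left to right, is a 1,3-dipolar cycloaddition of a sulfine (a thiocarbonyl oxide) to an alkene. This sulfine has two forms, and this step starts from the one with the larger group on carbon across from the oxygen; its barrier and reaction energy count from that form alone.

C1-C7 and O8-C3 are the two bonds that form. C1-S6 drops to a single bond, and C7-C3 drops to a single bond. In the sulfine, C1 bears a methyl group and a methoxymethyl group and is double-bonded to S6; S6 carries a positive formal charge and is singly bonded to O8, which carries a negative one. The alkene is methyl acrylate: C3 bears one hydrogen and the methoxycarbonyl group, and C7 is its methylene end. The product holds a new five-membered ring of C1, S6, O8, C3 and C7, and it has no formal charges: C1 now bears S6, C7 and its two groups, while C3 bears O8, C7, its hydrogen and the ester group. As drawn, C1 and C3 are both stereocentres. The saddle point of this step is exo, with the methoxycarbonyl group as the reference group, and s-cis, and there the reacting atoms form a ring of five atoms.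

The two barriers are taken from the separated molecules; one level serves throughout, B3LYP-D3(BJ)/def2-SVP, for geometries and harmonic frequencies too; free energies are for ideal gases at 1 atm each, 298.15 K; in this class two molecules meet at the saddle point. To the electronic barrier are added the changes in zero-point energy and thermal enthalpy and the entropy term, which is minus the temperature times the change in entropy. In electronic energy the barrier is 9.0 kcal/mol, in free energy 24.5 kcal/mol: this step's correction comes to +15.5 kcal/mol. +14.7 kcal/mol is the entropy term by itself: where two molecules moved and turned freely, one unit does so at the saddle point, and the rest has become vibration. +14.9 kcal/mol is the median correction over 491 of the class's steps, and +14.0 kcal/mol to +15.8 kcal/mol holds four in five of them; the step told here lies inside that range. An estimate for a further step of the class: its electronic barrier and 14.9 kcal/mol on top, give or take 0.9 kcal/mol; at least four counted steps in five bear that out. The rule's answer for this step is 23.9 kcal/mol, the calculated barrier 24.5 kcal/mol; they part by 0.6 kcal/mol: inside the margin. Oxidised sulfur needs a larger basis than def2-SVP. This step's electronic barrier is better taken from ωB97M-V/def2-TZVP, which on the same geometries gives 21.1 kcal/mol.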